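`Fc1cc(F)cc([C@:6]23O[C@H:5]([CH:4]=[CH:8]2)[C:9](C(F)(F)F)=[C:7]3C(F)(F)F)c1`

The bonds to watch are C6-C7 and C5-C9, in the labelled reaction `Fc1cc(F)cc([C@:6]23O[C@H:5]([CH:4]=[CH:8]2)[C:9](C(F)(F)F)=[C:7]3C(F)(F)F)c1>>Fc1cc(F)cc(-[c:6]2o[cH:5][cH:4][cH:8]2)c1.FC(F)(F)[C:9]#[C:7]C(F)(F)F`. As drawn, from left to right, this step is a retro-Diels-Alder loss of an alkyne from a 7-oxanorbornadiene to a furan. In the reactant, the carbons C4 to C9 make up a six-membered ring, and the oxygen atom bridges C5 and C6 across it, with C5 and C6 as the bridgeheads. Between the bridgeheads run two carbon pairs: C4 and C8 on one side, joined by a double bond, and C9 and C7 on the other, also joined by a double bond. The four partners of C6 are the oxygen atom, C7, C8 and one carbon of an aryl ring that has fluorine at both meta positions. The four partners of C5 are the oxygen atom, C4, C9 and a hydrogen. C7 and C9 each carry a trifluoromethyl group. Two bonds break, C6-C7 and C5-C9, and no bond forms between atoms that are unbonded in the reactant. The pair C9 and C7 departs as the alkyne, in which each of the two carbons bears its trifluoromethyl group; C9-C7, a double bond in the reactant, is a triple bond there. The other product is a furan, a five-membered ring of C6, C8, C4, C5 and the oxygen atom, with the aryl ring on C6 and one hydrogen on each of C5, C4 and C8. In its alternating drawing, C6-C8 rises to a double bond, C4-C5 rises to a double bond, and C8-C4 drops to a single bond. Electronic energies in the gas phase are used throughout; by reaction energy is meant the difference between the separate, relaxed molecules of the two sides; both levels are run on one set of geometries, from B3LYP-D3(BJ)/def2-SVP. At B3LYP-D3(BJ)/def2-SVP this step's reaction energy is 19.6 kcal/mol; at B3LYP-D3(BJ)/def2-TZVP it is 12.6 kcal/mol; that is a shift of -7.0 kcal/mol. Among the 242 steps counted for this class, shifts run from -6.1 kcal/mol to -3.8 kcal/mol in eight cases of ten, with a median of -4.5 kcal/mol; this step, one of those counted, lies under that span. On a further step of the class, take 4.5 kcal/mol off the value at B3LYP-D3(BJ)/def2-SVP, and the result estimates that step's reaction energy at B3LYP-D3(BJ)/def2-TZVP, allowing 1.6 kcal/mol, as far as that span reaches from the median; the margin is on the shift between the two levels alone, not on how accurate either level is. This step by the rule: 19.6 kcal/mol less 4.5 kcal/mol comes to 15.1 kcal/mol; at B3LYP-D3(BJ)/def2-TZVP the calculation gives 12.6 kcal/mol, a gap of 2.5 kcal/mol, outside the margin. On the same geometries the more reliable ωB97M-V/def2-TZVP gives this step a reaction energy of +23.2 kcal/mol.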